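The methylsulfonyl member is `CC[N:6]=[N+:3]=[N-:7].CS(=O)(=O)/[CH:8]=[CH:2]/C>>CC[N:6]1[N:3]=[N:7][C@H:2](C)[C@H:8]1S(C)(=O)=O`, and the methyl member is `CC[N:6]=[N+:3]=[N-:7].C/[CH:8]=[CH:2]/C>>CC[N:6]1[N:3]=[N:7][C@@H:2](C)[C@@H:8]1C`. Each of the two reactions drawn here, read from left to right, is a 1,3-dipolar cycloaddition of an azide to an alkene.

A single group is changed between the two structures: C8 of the alkene bears a methylsulfonyl group in the methylsulfonyl member, joined through its sulfur atom, which also carries two oxygen atoms and a methyl group, and a methyl group in the methyl member. C8 is a reacting atom, and the changed group sits directly on it. The azide is ethyl azide in both reactions, a chain of three nitrogen atoms with the ethyl group on N6, the formal positive charge on N3 and the formal negative charge on N7. The alkene has a double bond C8-C2, with one hydrogen on each of these two carbon atoms and a methyl group on C2; its two substituents stand trans as drawn. In both reactions two bonds form, N6-C8 and N7-C2, and no bond breaks. C8-C2 drops to a single bond, and N6-N3 drops to a single bond. Each product is a triazoline, a five-membered ring of N6, N3, N7, C2 and C8, with a double bond between N3 and N7. The ring bears the ethyl group on N6, the methyl group on C2 and the changed group on C8, and C2 and C8 are stereocentres.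

A barrier means, for both members, the height above the separated molecules; gaps of 1.0 kcal/mol or less are left uncalled; both kinds of energy rest on the geometries computed at B3LYP-D3(BJ)/def2-SVP, and the harmonic frequencies are computed there too; the level B3LYP-D3(BJ)/def2-SVP and the gas phase apply to every barrier here; 298.15 K and 1 atm, ideal gas, are the conditions of the free energies; the free energy, unlike the electronic energy, counts that two separate molecules give up free motion to reach one saddle point. In electronic energy one finds a barrier of 7.5 kcal/mol for the methylsulfonyl member and of 14.7 kcal/mol for the methyl member, a gap of 7.2 kcal/mol with the methylsulfonyl member as the lower. In free energy the barrier is 22.6 kcal/mol for the methylsulfonyl member and 27.7 kcal/mol for the methyl member, a gap of 5.1 kcal/mol with the methylsulfonyl member as the lower. The methylsulfonyl member's barrier moves by +15.1 kcal/mol from electronic energy to free energy, the methyl member's by +13.0 kcal/mol; the methyl member's barrier less the methylsulfonyl member's makes a gap of +7.2 kcal/mol before the change and of +5.1 kcal/mol after, a move of 2.1 kcal/mol. Taking the counted pairs of the class together, 490 pairs of 505 reactions, the median size of a barrier's move is 13.8 kcal/mol, that of a gap's move 0.5 kcal/mol; 1.0 kcal/mol or less is the move of eight gaps in ten; 278 of the pairs have a gap that is called in electronic energy: in free energy the order is kept in 222 of these, turned round in none and too close to call in 56; this pair is among those counted. Where a further pair of the class comes in, the estimate of the gap in free energy is the gap in electronic energy, to within 1.0 kcal/mol in eight cases of ten; a barrier by itself moves by 13.8 kcal/mol in the median, at least twice as far as a gap (0.5 kcal/mol); what is counted is what the change of the kind of energy does to a pair's gap, not the error of the harmonic treatment. With 2.1 kcal/mol, the move of this pair's gap lies beyond the allowance of 1.0 kcal/mol; the methylsulfonyl member has the lower barrier in electronic energy and in free energy alike: the order holds.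

How often such an estimate holds was counted on some computed cases of the class; for further cases it may hold less often.

On the same geometries the more reliable ωB97M-V/def2-TZVP gives electronic barriers of 16.8 kcal/mol for the methylsulfonyl member and 20.6 kcal/mol for the methyl member.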